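`Cl[Si:3]Cl.C[SiH:2](C)c1cccc(C(F)(F)F)c1`

Notes to self on this step, read straight off the drawings. On the left stand two molecules. In one of them, the silicon atom Si3 carries two chlorine atoms and has no further neighbour. In the other, Si2 carries two methyl groups, a benzene ring and the hydrogen H2. The ring bears a trifluoromethyl group meta to Si2. The whole thing as drawn:

`Cl[Si:3]Cl.C[SiH:2](C)c1cccc(C(F)(F)F)c1>>C[Si:2](C)(c1cccc(C(F)(F)F)c1)[SiH:3](Cl)Cl`

The step drawn here, read from left to right, is an insertion of a silylene into the Si-H bond of a hydrosilane.

Now compare the two sides atom by atom. Both chlorine atoms stay on Si3. Both methyl groups and the ring stay on Si2, and the ring and the trifluoromethyl group look the same on the left and on the right. H2 stands on Si2 on the left and on Si3 on the right. Si3 has two neighbours on the left and four on the right, while Si2 has four on both sides, with Si3 taking the place of H2. So two bonds form, Si3-Si2 and Si3-H2, and one breaks, Si2-H2. These three are the bonds to follow along the path, and every other bond in the drawing can be left alone.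

Two conventions for these notes. The level is B3LYP-D3(BJ)/def2-SVP in the gas phase, the energies are given in electronic energy and a barrier is counted from the complex of the two partners, unless something else is named. Also, by bond order is meant the Wiberg bond order in the IAO basis, by charge the IAO charge.

Where do Si3, Si2 and H2 stand on the way up? The point at 23% of the stretch of the path in which the bonds change has an electronic energy at B3LYP-D3(BJ)/def2-SVP in the gas phase of 16.5 kcal/mol above the complex of the two partners, with 2.69 Å for Si3-Si2 (bond order 0.25), 1.79 Å for Si3-H2 (0.37), 1.56 Å for Si2-H2 (0.56).

Where does the transition state lie? The transition state comes at 55% of the stretch of the path in which the bonds change. At the transition state the three forming and breaking bonds stand, on average, at 56% of their change in bond order; under 40% counts as early and over 60% as late, so it is central; the per cent of the stretch measures something else, the place on the way.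

How high is the barrier? The climb to the transition state comes out as a barrier that comes to 24.1 kcal/mol above the complex of the two partners, in electronic energy at B3LYP-D3(BJ)/def2-SVP in the gas phase. Right beside it goes the second figure, a barrier that comes to 19.1 kcal/mol above the complex of the two partners, in electronic energy at ωB97M-V/def2-TZVP//B3LYP-D3(BJ)/def2-SVP in the gas phase.

How far has H2 moved from Si2 beyond the transition state? The point at 76% of the stretch of the path in which the bonds change has an electronic energy at B3LYP-D3(BJ)/def2-SVP in the gas phase of 19.5 kcal/mol above the complex of the two partners, with 2.37 Å for Si3-Si2 (bond order 0.76), 1.57 Å for Si3-H2 (0.79), 2.10 Å for Si2-H2 (0.11). At 76% of that stretch the path is not yet at its end: the energy there lies 44.8 kcal/mol above the minimum at the product end of the path. The step comes with a -25.3 kcal/mol reaction energy between the minima at the two ends of the path, in electronic energy at B3LYP-D3(BJ)/def2-SVP in the gas phase.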